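Before anything happens, the drawing sets out the groups around the reacting atoms in `c1csc([C:9]#[N+:1][O-:6])c1.c1coc([CH:3]=[S:5])n1>>c1csc([C:9]2=[N:1][O:6][C@@H:3](c3ncco3)[S:5]2)c1`. C9 carries a thiophene ring and is joined to N1, which in turn carries O6; N1 bears a formal positive charge and O6 a formal negative one. C3 carries one hydrogen and an oxazole ring, attached through the ring carbon that stands between oxygen and nitrogen, and C3 is double-bonded to S5. Partner A is `[O-:6][N+:1]#[C:9]c1cccs1`, which bears N1, O6 and C9, and partner B is `[S:5]=[CH:3]c1ncco1`, which bears C3 and S5. The step drawn here, read from left to right, is a 1,3-dipolar cycloaddition of a nitrile oxide to a thiocarbonyl group.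

Two bonds form, C9-S5 and O6-C3, and the product holds a new ring. S5-C3 drops to a single bond, and C9-N1 drops from a triple to a double bond. Does the path pass through a single stage or through more than one? How long are the new bonds at the transition state, and what does each partner pay to reach it?

As for the course of the reaction, the path has a single stage. Its saddle point has a single imaginary frequency of 281i cm-1. The transition state shows lengths of 2.36 Å for C9-S5 and 2.40 Å for O6-C3 at the transition state. The new ring closes with a C9-S5 distance of 1.78 Å at the product end of the path and an O6-C3 distance of 1.43 Å.

Bond orders serve as the measure of progress for each new bond, and here the bond orders are of Wiberg's kind, in the IAO basis and the charges are IAO charges, at B3LYP-D3(BJ)/def2-SVP. Which of the new bonds changes first? Along the path C9-S5 changes before O6-C3. How far has each come at the transition state? C9-S5 has made 31% of its change in bond order at the transition state, and O6-C3 has made 20% of its change in bond order. The pair shows a synchronicity of 0.79 at the transition state, and the two forming bonds have made 26% of their change in bond order on average at the transition state. This is an early transition state. Among the bonds drawn in the partners, the same structure has C9-N1 with a bond order of 2.05 at the transition state, S5-C3 with a bond order of 1.57 and O6-N1 with a bond order of 1.42.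

Which pair of frontier orbitals stands closer in energy? The gap from the HOMO of partner A to the LUMO of partner B at B3LYP-D3(BJ)/def2-SVP, 3.3 eV, is smaller than the gap from the HOMO of partner B to the LUMO of partner A at B3LYP-D3(BJ)/def2-SVP, 4.5 eV.

The energy of the step comes next: what follows is electronic energy at ωB97X-D/def2-SVP on geometries from B3LYP-D3(BJ)/def2-SVP in the gas phase, with each barrier counted from the separated molecules, wherever nothing else is named. What does it cost to bend each partner into shape? The electronic distortion energy of partner B at B3LYP-D3(BJ)/def2-SVP in the gas phase, 2.9 kcal/mol, is smaller than that of partner A, 13.5 kcal/mol. Opposite that cost stands an electronic interaction energy of -16.7 kcal/mol between the two distorted partners at the transition state at B3LYP-D3(BJ)/def2-SVP in the gas phase. How high is the climb? The calculation gives a barrier of 3.9 kcal/mol above the separated molecules, in electronic energy at ωB97X-D/def2-SVP//B3LYP-D3(BJ)/def2-SVP in the gas phase. And where does the step end? It ends with a reaction energy that comes to -40.8 kcal/mol between the separate, relaxed molecules of the two sides, in electronic energy at ωB97X-D/def2-SVP//B3LYP-D3(BJ)/def2-SVP in the gas phase.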